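In `O=[C:4](O)[OH:7].C/[N:6]=[CH:1]\C>>C[N:6]([C:4](=O)O)[C@H:1](C)[OH:7]`, two bonds have to be made, N6-C4 and C1-O7, and one has to be broken, C4-O7. The steps of one class all share one pattern of changing bonds between the same elements; in this step a carbon-nitrogen bond forms, a carbon-oxygen bond forms, a carbon-oxygen bond breaks and a carbon-nitrogen double bond becomes a single bond; the members are steps that start from two molecules, taken from a public data set and computed anew. Of a structure only the changing bonds, and which of them have an atom in common, decide on membership; 10 non-hydrogen atoms is the largest member's size.

One reactant is carbonic acid, `O=[C:4](O)[OH:7]`: C4 carries a doubly bonded oxygen, a hydroxyl group and a second hydroxyl group whose oxygen is O7. The other is an imine, `C/[CH:1]=[N:6]\C`: C1 bears a hydrogen and a methyl group, N6 bears a methyl group, and the two methyl groups are drawn on the same side of the double bond between C1 and N6. C1-N6 drops to a single bond in the same step. O7 bears its hydrogen on both sides of the arrow, so a whole hydroxyl group passes from C4 to C1. C4 and O7 come from carbonic acid, C1 and N6 from the imine, and at the saddle point these reacting atoms form a ring of four atoms. What is new in the product, `C[C@H:1]([OH:7])[N:6](C)[C:4](=O)O`, is a carbamic acid unit on nitrogen: N6 now bears C4, which keeps its doubly bonded oxygen and one hydroxyl group, and C1 now bears O7 as a hydroxyl group. C1 is drawn as a stereocentre of one configuration.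

Both barriers are electronic energies in the gas phase, counted from the separated molecules, on geometries from B3LYP-D3(BJ)/def2-SVP. Between B3LYP-D3(BJ)/def2-SVP and ωB97M-V/def2-TZVP this step's barrier moves by +1.6 kcal/mol: from 41.1 kcal/mol to 42.7 kcal/mol. For that change the class's median is +4.3 kcal/mol over 70 steps computed alike; eight of ten lie between +2.3 kcal/mol and +7.9 kcal/mol; this step lies under the lower end of that span. What carries over to a next step computed alike is the barrier at B3LYP-D3(BJ)/def2-SVP plus the class's median, with an allowance of 3.6 kcal/mol, as an estimate of the barrier at ωB97M-V/def2-TZVP: it held in eight of ten or more of these steps. 1.6 kcal/mol is this step's miss with nothing added, 2.7 kcal/mol its miss with the median added (41.1 kcal/mol gives 45.4 kcal/mol, against 42.7 kcal/mol at ωB97M-V/def2-TZVP); the second is within the allowance; here the barrier at B3LYP-D3(BJ)/def2-SVP taken as it is lies nearer than the sum; that allowance is the span's longer side from the median: a step can lie beyond the end nearer the median and within the allowance. This step is itself among the 70 steps counted.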